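Here is what we have on the board: `CC(C)(C)[S-:6].Fc1ccc([CH2:2][Br:9])cc1>>CC(C)(C)[S:6][CH2:2]c1ccc(F)cc1.[Br-:9]`. C2 is a methylene carbon, and besides its two hydrogens it carries Br9 and a benzene ring. That ring has a fluorine para to C2. S6 bears the negative charge and sits on a tert-butyl group, so a quaternary carbon stands right next to the sulfur. The step drawn here, read from left to right, is a bimolecular nucleophilic substitution of an alkyl halide by an anion. In the same step S6-C2 forms and C2-Br9 breaks.

What height should we write down before any numbers? The forecaster reasoned that a soft, polarizable sulfur should pair well with a soft carbon bearing a soft leaving group. It reasoned that the ring should spread the partial charges on sulfur and bromine at the saddle point, which would ease the climb. The forecaster judged that the tert-butyl group would raise the barrier a little, but that attack at a primary carbon should keep that cost moderate. The forecaster argued that a polar continuum should favour the separated partners over a saddle point with its charge spread out, which would keep the barrier from being very low. For the far side of the step, the forecaster reasoned that a carbon-sulfur bond replacing a carbon-bromine bond should be favourable, and that the charge would move onto the well-solvated bromide. It concluded that the step should run clearly downhill.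

Now we need our ground rules: unless something else is named, an energy here is an electronic energy at ωB97M-V/def2-TZVP on geometries from B3LYP-D3(BJ)/ma-def2-SVP (with p functions on hydrogen) in a conductor-like polarizable continuum model of acetonitrile, and a barrier is counted from the separated molecules; the geometries were optimised in that medium too. We begin with the bare electronic picture, and the calculation offers a 5.4 kcal/mol barrier in electronic energy above the separated molecules at ωB97M-V/def2-TZVP//B3LYP-D3(BJ)/ma-def2-SVP (with p functions on hydrogen) in a conductor-like polarizable continuum model of acetonitrile. On the height of the climb, the blind forecast of 12.0 kcal/mol for the barrier in electronic energy above the separated molecules at ωB97M-V/def2-TZVP//B3LYP-D3(BJ)/ma-def2-SVP (with p functions on hydrogen) in a conductor-like polarizable continuum model of acetonitrile was 6.6 kcal/mol too high.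

Let us dress that number step by step. Zero-point energy is the vibrational energy that a molecule keeps even in its lowest vibrational state. With that term included, we have a 5.2 kcal/mol barrier in electronic energy with zero-point energy above the separated molecules at ωB97M-V/def2-TZVP//B3LYP-D3(BJ)/ma-def2-SVP (with p functions on hydrogen) in a conductor-like polarizable continuum model of acetonitrile. Enthalpy comes next, with a 5.7 kcal/mol barrier in enthalpy above the separated molecules at ωB97M-V/def2-TZVP//B3LYP-D3(BJ)/ma-def2-SVP (with p functions on hydrogen) in a conductor-like polarizable continuum model of acetonitrile. Going on to free energy, we write a 15.0 kcal/mol barrier in free energy (harmonic, 1 atm) above the separated molecules at ωB97M-V/def2-TZVP//B3LYP-D3(BJ)/ma-def2-SVP (with p functions on hydrogen) in a conductor-like polarizable continuum model of acetonitrile. The treatment of the low modes is the next switch on the board, and it brings a 17.0 kcal/mol barrier in free energy (low modes after Grimme, 1 atm) above the separated molecules at ωB97M-V/def2-TZVP//B3LYP-D3(BJ)/ma-def2-SVP (with p functions on hydrogen) in a conductor-like polarizable continuum model of acetonitrile. Changing the standard state gives a 13.1 kcal/mol barrier in free energy (harmonic, 1 M) above the separated molecules at ωB97M-V/def2-TZVP//B3LYP-D3(BJ)/ma-def2-SVP (with p functions on hydrogen) in a conductor-like polarizable continuum model of acetonitrile. Both switches thrown leave us with a 15.1 kcal/mol barrier in free energy (low modes after Grimme, 1 M) above the separated molecules at ωB97M-V/def2-TZVP//B3LYP-D3(BJ)/ma-def2-SVP (with p functions on hydrogen) in a conductor-like polarizable continuum model of acetonitrile.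

Every one of those counts begins at the separated molecules. The two partners can also sit together in a complex at the reactant end of the path, and that minimum is a starting point of its own. The saddle point stays where it is; the line we measure from moves. From that zero the electronic climb is a 10.2 kcal/mol barrier in electronic energy above the complex of the two partners at ωB97M-V/def2-TZVP//B3LYP-D3(BJ)/ma-def2-SVP (with p functions on hydrogen) in a conductor-like polarizable continuum model of acetonitrile. The free-energy count at the standard state we just chose gives a 10.4 kcal/mol barrier in free energy (harmonic, 1 M) above the complex of the two partners at ωB97M-V/def2-TZVP//B3LYP-D3(BJ)/ma-def2-SVP (with p functions on hydrogen) in a conductor-like polarizable continuum model of acetonitrile. Its low-mode counterpart is a 9.8 kcal/mol barrier in free energy (low modes after Grimme, 1 M) above the complex of the two partners at ωB97M-V/def2-TZVP//B3LYP-D3(BJ)/ma-def2-SVP (with p functions on hydrogen) in a conductor-like polarizable continuum model of acetonitrile.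

Now to where the step leads: `CC(C)(C)SCc1ccc(F)cc1` with `[Br-]`. We write down a reaction energy in electronic energy between the minima at the two ends of the path at B3LYP-D3(BJ)/ma-def2-SVP (with p functions on hydrogen) in a conductor-like polarizable continuum model of acetonitrile that comes to -36.7 kcal/mol. Beside it goes a reaction energy in electronic energy between the minima at the two ends of the path at ωB97M-V/def2-TZVP//B3LYP-D3(BJ)/ma-def2-SVP (with p functions on hydrogen) in a conductor-like polarizable continuum model of acetonitrile that comes to -38.3 kcal/mol. Our third entry is a reaction energy in electronic energy between the separate, relaxed molecules of the two sides at ωB97M-V/def2-TZVP//B3LYP-D3(BJ)/ma-def2-SVP (with p functions on hydrogen) in a conductor-like polarizable continuum model of acetonitrile that comes to -40.3 kcal/mol. Turning to the overall balance, the blind forecast of -20.0 kcal/mol for the reaction energy in electronic energy between the separate, relaxed molecules of the two sides at ωB97M-V/def2-TZVP//B3LYP-D3(BJ)/ma-def2-SVP (with p functions on hydrogen) in a conductor-like polarizable continuum model of acetonitrile was 20.3 kcal/mol too high.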